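`C[C:4]1=[C:5](c2ccccc2F)[CH2:2][O:1][S@:8](=O)[CH2:9]1`

Six atoms make up the ring where the bonds change: C4, C5, C2, O1, S8 and C9, closed in that order. The step as drawn is `C[C:4]1=[C:5](c2ccccc2F)[CH2:2][O:1][S@:8](=O)[CH2:9]1>>C[C:4]([C:5](c1ccccc1F)=[CH2:2])=[CH2:9].O=[S:8]=[O:1]`. C4 carries the methyl group, C5 carries the fluorinated phenyl ring, and S8 also holds an oxygen outside the ring, which stays on sulfur. As drawn, from left to right, this step is a retro-hetero-Diels-Alder loss of sulfur dioxide from a sultine to a diene.

Reading the two sides against each other, two bonds break: C9-S8 and C2-O1. C9-C4 rises to a double bond, C5-C2 rises to a double bond, O1-S8 rises to a double bond, and C4-C5 drops to a single bond. At the transition state the reacting atoms form a ring of six, endo. What I want pinned down: how high is the climb to that saddle point? Which number do I mean when I write "the barrier"? How far does that number move with the kind of energy, with the method on fixed geometries, and with a solvent continuum?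

Barriers are counted from the reactant at its lowest located minimum; unless something else is named they are given in electronic energy, in the gas phase, at ωB97M-V/def2-TZVP//B3LYP-D3(BJ)/def2-SVP. The calculation gives a barrier of 23.3 kcal/mol in electronic energy above the reactant at its lowest located minimum at ωB97M-V/def2-TZVP//B3LYP-D3(BJ)/def2-SVP in the gas phase.

Now up the ladder of energy kinds. Next comes a barrier of 21.5 kcal/mol in electronic energy with zero-point energy above the reactant at its lowest located minimum at ωB97M-V/def2-TZVP//B3LYP-D3(BJ)/def2-SVP in the gas phase. Then there is a barrier of 21.6 kcal/mol in enthalpy above the reactant at its lowest located minimum at ωB97M-V/def2-TZVP//B3LYP-D3(BJ)/def2-SVP in the gas phase. The free energy of activation is the difference in Gibbs free energy between the transition state and the reactant, the quantity that enters the rate constant in transition state theory. For this step the computed value is a barrier of 21.5 kcal/mol in free energy (harmonic, 1 atm) above the reactant at its lowest located minimum at ωB97M-V/def2-TZVP//B3LYP-D3(BJ)/def2-SVP in the gas phase. Changing the treatment of the low modes yields a barrier of 21.4 kcal/mol in free energy (low modes after Grimme, 1 atm) above the reactant at its lowest located minimum at ωB97M-V/def2-TZVP//B3LYP-D3(BJ)/def2-SVP in the gas phase. The standard state is the final switch, and the harmonic treatment then has a barrier of 21.5 kcal/mol in free energy (harmonic, 1 M) above the reactant at its lowest located minimum at ωB97M-V/def2-TZVP//B3LYP-D3(BJ)/def2-SVP in the gas phase. With the other low-mode treatment the same switch yields a barrier of 21.4 kcal/mol in free energy (low modes after Grimme, 1 M) above the reactant at its lowest located minimum at ωB97M-V/def2-TZVP//B3LYP-D3(BJ)/def2-SVP in the gas phase.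

Next, hold the structures still and swap the method. Keeping the structures of the saddle point and of the minima on both sides as B3LYP-D3(BJ)/def2-SVP gave them, the barrier in electronic energy above the reactant at its lowest located minimum in the gas phase is 18.5 kcal/mol at B3LYP-D3(BJ)/def2-SVP, 17.9 kcal/mol at B3LYP-D3(BJ)/6-31G(d), 20.8 kcal/mol at PBE0-D3(BJ)/def2-TZVP and 23.3 kcal/mol at ωB97M-V/def2-TZVP. Measured against the geometry's own method, in electronic energy in the gas phase, the change from B3LYP-D3(BJ)/def2-SVP to B3LYP-D3(BJ)/6-31G(d)//B3LYP-D3(BJ)/def2-SVP moves the barrier, counted from the reactant at its lowest located minimum, by 0.6 kcal/mol, which counts as about the same. On the same comparison, in electronic energy in the gas phase, the change from B3LYP-D3(BJ)/def2-SVP to PBE0-D3(BJ)/def2-TZVP//B3LYP-D3(BJ)/def2-SVP raises the barrier, counted from the reactant at its lowest located minimum, by 2.3 kcal/mol.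

Solvent continua come last, two models for each of two solvents. For the first solvent, going from the gas phase to a conductor-like polarizable continuum model of acetonitrile at B3LYP-D3(BJ)/def2-SVP, in electronic energy, moves the barrier, counted from the reactant at its lowest located minimum, by 0.4 kcal/mol, which counts as about the same, and going from the gas phase to the SMD (solvation model based on density) continuum model of acetonitrile at B3LYP-D3(BJ)/def2-SVP, in electronic energy, moves the barrier, counted from the reactant at its lowest located minimum, by 0.8 kcal/mol, which counts as about the same. For the second solvent, going from the gas phase to a conductor-like polarizable continuum model of toluene at B3LYP-D3(BJ)/def2-SVP, in electronic energy, moves the barrier, counted from the reactant at its lowest located minimum, by 0.3 kcal/mol, which counts as about the same, and going from the gas phase to the SMD (solvation model based on density) continuum model of toluene at B3LYP-D3(BJ)/def2-SVP, in electronic energy, moves the barrier, counted from the reactant at its lowest located minimum, by 0.8 kcal/mol, which counts as about the same.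

Where does the path end? The products are the diene `C=C(C)C(=C)c1ccccc1F` and sulfur dioxide `O=S=O`. The step shows a 6.6 kcal/mol reaction energy in electronic energy between the minima at the two ends of the path at B3LYP-D3(BJ)/def2-SVP in the gas phase. The path has a 5.7 kcal/mol reaction energy in electronic energy between the minima at the two ends of the path at ωB97M-V/def2-TZVP//B3LYP-D3(BJ)/def2-SVP in the gas phase.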